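`[CH:9]#[N+:7][NH-:1].O=[N+]([O-])c1ccc([C:8]#[CH:2])cc1`

What happens between these two molecules, and how far is the barrier of this step corrected?

Take the ring of atoms in which the bonds change: at the saddle point the reacting atoms C9, N7, N1, C8 and C2 form a ring of five atoms. The reaction as drawn is `[CH:9]#[N+:7][NH-:1].O=[N+]([O-])c1ccc([C:8]#[CH:2])cc1>>O=[N+]([O-])c1ccc(-[c:8]2[nH:1][n:7][cH:9][cH:2]2)cc1`. The step drawn here, read from left to right, is a 1,3-dipolar cycloaddition of a nitrile imine to an alkyne.

Now the two molecules, one at a time. The nitrile imine `[CH:9]#[N+:7][NH-:1]` is a chain of three heavy atoms. C9 stands at one end and bears one hydrogen. A triple bond joins it to N7, the middle atom, which carries a positive formal charge and bears no hydrogen. N1 stands at the other end, with one hydrogen and a negative formal charge.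

The alkyne `[CH:2]#[C:8]c1ccc([N+](=O)[O-])cc1` is a benzene ring with two groups opposite each other, a nitro group and an ethynyl group. In the ethynyl group, C8 is the carbon joined to the benzene ring and C2 is the terminal carbon, with one hydrogen. A triple bond joins C8 to C2.

The ends of the chain meet the ends of that triple bond. Two bonds form: C9-C2 joins the carbon end of the nitrile imine to the terminal alkyne carbon, and N1-C8 joins its nitrogen end to the alkyne carbon that carries the benzene ring. C9-N7 and C2-C8, each a triple bond in its reactant, become bonds of the new ring.

That new ring is a pyrazole. In it N1 keeps its hydrogen, C8 bears the nitrophenyl group, C9 and C2 bear one hydrogen each, and the formal charges on N7 and N1 are gone.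

Counted from the separated molecules; in this class two molecules meet at the saddle point; all at B3LYP-D3(BJ)/def2-SVP in the gas phase, the geometries and harmonic frequencies too. Vibrations keep half a quantum each even at absolute zero: the zero-point energy; its change on the way to the saddle point goes into the barrier. In electronic energy 4.0 kcal/mol, with zero-point energy 4.8 kcal/mol: this reaction's correction comes to +0.8 kcal/mol. In the 108 reactions counted for this class the median correction is +0.8 kcal/mol, four in five from +0.5 kcal/mol to +1.1 kcal/mol. A margin of 0.3 kcal/mol around the electronic barrier plus 0.8 kcal/mol took in at least four in five of these reactions: keep it for a further reaction. Here: 4.0 kcal/mol plus 0.8 kcal/mol makes 4.8 kcal/mol, against 4.8 kcal/mol computed: 0.0 kcal/mol apart, inside the margin.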